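Let us begin with what the forecaster could see: the drawn structures, the bonds that change, the level and the medium, and none of the numbers we are about to put on this board. So let us draw what it had. We start from `C[Si](C)(C)[C:9]1=[CH:4][CH2:3][C:8](=[O:2])[CH2:7]1`, a five-membered ring. The carbonyl carbon C8 sits between the two methylene carbons C3 and C7, a double bond joins C4 to C9, and the trimethylsilyl group stands on C9. On the other side of the arrow we have the diene `[CH2:3]=[CH:4][C:9](=[CH2:7])[Si](C)(C)C` and carbon monoxide, `[C-:8]#[O+:2]`. Reading across the arrow, C3-C8 and C7-C8 break. C3-C4 rises to a double bond, C9-C7 rises to a double bond, and C4-C9 drops to a single bond. The carbon C8 leaves with its oxygen O2.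

Now we follow the forecaster from those drawings. The forecaster judged that extrusions of this kind need strong heating, and that this should fix its figure for the barrier. It reasoned that the trimethylsilyl group would shift that barrier only slightly because the group is bonded to neither breaking bond. The forecaster judged that the strong carbon-oxygen triple bond should roughly repay the two carbon-carbon bonds lost. It reasoned that so balanced a step should pass through a central transition state.

The silicon group should still make the two breaking bonds unequal. The forecaster reasoned that stretching C3-C8 would place allyl character on C3, C4 and C9, with silicon at a terminus of that fragment. Stretching C7-C8 would put silicon at the central allyl carbon, which the forecaster judged the poorer arrangement. It therefore expected C3-C8 to be the longer of the two at the transition state.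

Now we turn to the calculation, and we fix one convention for the whole board: unless something else is named, an energy here is an electronic energy at ωB97M-V/def2-TZVP on geometries from B3LYP-D3(BJ)/def2-SVP in the gas phase, and a barrier is counted from the reactant at its lowest located minimum. For the overall step, the calculation has a reaction energy in electronic energy between the separate, relaxed molecules of the two sides at ωB97M-V/def2-TZVP//B3LYP-D3(BJ)/def2-SVP in the gas phase that comes to 26.7 kcal/mol. In electronic energy at this level, the step is more uphill than the roughly balanced one the forecaster expected. To get across, the molecule has to pass a barrier of 56.0 kcal/mol in electronic energy above the reactant at its lowest located minimum at ωB97M-V/def2-TZVP//B3LYP-D3(BJ)/def2-SVP in the gas phase. The blind forecast of 50.0 kcal/mol for the barrier in electronic energy above the reactant at its lowest located minimum at ωB97M-V/def2-TZVP//B3LYP-D3(BJ)/def2-SVP in the gas phase was 6.0 kcal/mol too low.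

Next we look at the two breaking bonds, one at a time. On the path we read C3-C8 at 1.54 Å at the reactant end of the path and C3-C8 at 2.16 Å at the transition state. The forecast of 2.22 Å for C3-C8 was 0.06 Å too long, which counts as a hit. The other breaking bond shows C7-C8 at 1.54 Å at the reactant end of the path and C7-C8 at 2.08 Å at the transition state. The forecast of 2.06 Å for C7-C8 was 0.02 Å too short, which counts as a hit. Side by side, C3-C8 at the transition state, 2.16 Å, is longer than C7-C8, 2.08 Å.

How far has everything come at the saddle point? We need a measure for that, so let us write it up: by bond order is meant the Wiberg bond order in the IAO basis, by charge the IAO charge, at B3LYP-D3(BJ)/def2-SVP. For the breaking bonds the optimised structure has C3-C8 with a bond order of 0.39 at the transition state and C7-C8 with a bond order of 0.43. Among the bonds that stay, we find C3-C4 with a bond order of 1.45 and C9-C7 with a bond order of 1.40. The old double bond of the ring appears as C4-C9 with a bond order of 1.40, and the departing pair shows C8-O2 with a bond order of 2.25. The carbon that leaves carries C8 with a charge of 0.39 e at the reactant end of the path and C8 with a charge of 0.21 e at the transition state. Along the path the bonds change in one stage, with a synchronicity of 0.96 at the transition state. C3-C8 has made 60% of its change in bond order at the transition state, and C7-C8 has made 55% of its change in bond order. On average the two breaking bonds stand at 58% of their change in bond order. The blind forecast that the transition state would be central holds: the saddle point is central.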